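`FC(F)(F)[C:3]1=[CH:8][CH2:5][N:4]=[N:1][C@@H:7]1c1ccccc1>>FC(F)(F)/[C:3]([CH:8]=[CH2:5])=[CH:7]/c1ccccc1.[N:4]#[N:1]`

`CC[C:3]1=[CH:8][CH2:5][N:4]=[N:1][C@@H:7]1c1ccccc1>>CC/[C:3]([CH:8]=[CH2:5])=[CH:7]/c1ccccc1.[N:4]#[N:1]`

As drawn, from left to right, either reaction is a retro-Diels-Alder loss of dinitrogen from a 3,6-dihydropyridazine to a diene.

The one change between the two structures is the group on C3: the trifluoromethyl member carries a trifluoromethyl group there, and the ethyl member carries an ethyl group. Each reactant is a six-membered ring running C3, C8, C5, N4, N1, C7 and back to C3. In this ring C3 and C8 share a double bond, N4 and N1 share another, C5 is a methylene carbon, and C7 is a stereocentre bearing a phenyl group and one hydrogen. In both members, C5-N4 and C7-N1 break, and the ring opens. No new connection between atoms forms. The atoms still joined change their bond types: N1-N4 rises to a triple bond, C5-C8 rises to a double bond, C3-C7 rises to a double bond, and C8-C3 drops to a single bond. The varied group stands on neither of the breaking bonds. Its carbon neighbour C3 keeps its three attachments and is bonded directly to C7, the carbon that loses N1. C5, the carbon that loses N4, lies two bonds from C3 by way of C8. The products of each member are dinitrogen, made of N1 and N4, and an open-chain diene running from the methylene end C5 through C8 and C3 to C7, with the varied group on C3 and the phenyl group on C7.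

A barrier means, for both members, the height above the reactant at its lowest located minimum; each structure is the one optimised at B3LYP-D3(BJ)/def2-SVP, whatever the level of its energy; the numbers compared are electronic energies in the gas phase; at 1.0 kcal/mol or less a gap counts as too close to call.

At M06-2X/def2-TZVP the barrier is 11.5 kcal/mol for the trifluoromethyl member and 13.4 kcal/mol for the ethyl member: the trifluoromethyl member has the lower one, by 1.9 kcal/mol.

For the trifluoromethyl member the barrier at ωB97M-V/def2-TZVP is 13.1 kcal/mol, for the ethyl member it is 14.8 kcal/mol: the two lie 1.7 kcal/mol apart, and the trifluoromethyl member has the lower barrier.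

Going from M06-2X/def2-TZVP to ωB97M-V/def2-TZVP, the barrier of the trifluoromethyl member moves by +1.6 kcal/mol, that of the ethyl member by +1.4 kcal/mol; the gap between the two, counted as the ethyl member's barrier less the trifluoromethyl member's, changes from +1.9 kcal/mol to +1.7 kcal/mol, by 0.2 kcal/mol.

Across 315 counted pairs of 253 reactions in this class, the same change of level moves a barrier by 1.1 kcal/mol in the median and a pair's gap by 0.2 kcal/mol, sizes without sign; eight of ten gaps move by 0.3 kcal/mol or less; among the 146 pairs with a called gap at M06-2X/def2-TZVP the order is the same at ωB97M-V/def2-TZVP for 133, the other way round for none and too close to call for 13; the count holds this pair too.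

As for a further pair of this class, the gap at ωB97M-V/def2-TZVP is estimated as the gap at M06-2X/def2-TZVP, plus or minus 0.3 kcal/mol in eight cases of ten; a barrier by itself moves by 1.1 kcal/mol in the median, at least twice as far as a gap (0.2 kcal/mol); these numbers leave aside how near either level comes to the truth.

Worked on this pair: a move of 0.2 kcal/mol, within the 0.3 kcal/mol that eight of ten keep; the trifluoromethyl member has the lower barrier at M06-2X/def2-TZVP and at ωB97M-V/def2-TZVP alike: the order holds.

How often such an estimate holds was counted on some computed cases of the class; for further cases it may hold less often.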